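`N#Cc1ccc([C@@:8]2(C(F)(F)F)[CH2:9][C:5](=O)[O:3]2)cc1`

Start with C8: it carries a trifluoromethyl group and an aryl ring with a cyano group in the para position, and it is bonded to O3 and to C9. C9 is a methylene, and C5 holds the carbonyl oxygen and is bonded to O3. The lactone ring has four members. The step as drawn is `N#Cc1ccc([C@@:8]2(C(F)(F)F)[CH2:9][C:5](=O)[O:3]2)cc1>>N#Cc1ccc([C:8](C(F)(F)F)=[O:3])cc1.O=[C:5]=[CH2:9]`. The step drawn here, read from left to right, is a [2+2] cycloreversion of a beta-lactone to a ketene and a carbonyl compound. C9-C8 breaks, O3-C5 breaks, C8-O3 rises to a double bond, and C9-C5 rises to a double bond.

What would you expect from the structures alone? The forecaster reasoned that the barrier would be paid for by stretching two sigma bonds, and that the new pi bonds would offset the cost only in part. Which ring bond should give way ahead of the other? A stretched C9-C8 should leave partial positive charge on C8, with enolate-like negative charge on C9. A stretched O3-C5 would lack that enolate stabilisation. Hence the forecaster expected C9-C8 to change before O3-C5. The forecaster reasoned that ketene and the ketone would be well formed only once both bonds were largely gone, and that the transition state should lie late. The path should cross a single saddle in one stage, with no intermediate along the way.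

Now walk the path with me, and note the convention: what follows is electronic energy at B3LYP-D3(BJ)/def2-SVP in the gas phase wherever nothing else is named, with each barrier counted from the minimum at the reactant end of the path. By bond order is meant the Wiberg bond order in the IAO basis, by charge the IAO charge.

Where do C9-C8 and O3-C5 stand at our opening point? 27% into the stretch of the path in which the bonds change, the electronic energy at B3LYP-D3(BJ)/def2-SVP in the gas phase stands at 32.4 kcal/mol above the minimum at the reactant end of the path; C9-C8 is 1.82 Å long (bond order 0.81), O3-C5 is 1.57 Å long (0.78).

Where does the transition state lie? The transition state lies at 59% of the stretch of the path in which the bonds change. On its position, the blind forecast that the transition state would be late holds: judged by how far the bond changes have come at the transition state, 63% on average (under 40% early, over 60% late), the transition state is late; the per cent of the stretch says where it lies on the way, which is another measure.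

Do the two ring bonds change together or one after the other? C9-C8 is half changed at 53% of the stretch of the path in which the bonds change, and O3-C5 is half changed at 49% of that stretch. The blind forecast that C9-C8 would change before O3-C5 along the path stays open: the calculation does not settle it.

How high is that saddle? The calculation gives a barrier of 57.7 kcal/mol in electronic energy above the minimum at the reactant end of the path at ωB97M-V/def2-TZVP//B3LYP-D3(BJ)/def2-SVP in the gas phase. Next to it stands a barrier of 52.9 kcal/mol in electronic energy above the minimum at the reactant end of the path at B3LYP-D3(BJ)/def2-SVP in the gas phase. The blind forecast of 45.0 kcal/mol for the barrier in electronic energy above the minimum at the reactant end of the path at B3LYP-D3(BJ)/def2-SVP in the gas phase was 7.9 kcal/mol too low.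

As for the shape of the path, the blind forecast that the path would run in one stage holds: the path runs in one stage.

Now look at C9-C8 and O3-C5. 73% into the stretch of the path in which the bonds change, the electronic energy at B3LYP-D3(BJ)/def2-SVP in the gas phase stands at 49.4 kcal/mol above the minimum at the reactant end of the path; C9-C8 is 2.27 Å long (bond order 0.20), O3-C5 is 2.06 Å long (0.17). At 73% of that stretch the path is not yet at its end: the energy there lies 24.0 kcal/mol above the minimum at the product end of the path. The step has a reaction energy in electronic energy between the minima at the two ends of the path at B3LYP-D3(BJ)/def2-SVP in the gas phase that comes to 25.4 kcal/mol.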